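How much of this step has already happened when the system stands at its saddle point? Let us put the reaction on the board: `c1c[cH:9][n:2][n:5][cH:6]1.Cl[C:3]#[CH:8]>>Cl[c:3]1[cH:9]cc[cH:6][cH:8]1.[N:5]#[N:2]`. As drawn, from left to right, this step is a Diels-Alder reaction of a triazine or pyridazine with an alkyne in which dinitrogen leaves in the same kinetic step. From the saddle point the path followed at this level leads down to the aromatic ring and dinitrogen and passes the bicyclic adduct's geometry without stopping at a minimum.

Partner A is `c1c[cH:9][n:2][n:5][cH:6]1`, which bears N2, N5, C6 and C9, and partner B is `[CH:8]#[C:3]Cl`, which bears C3 and C8. Partner A is a six-membered ring in which N2 and N5 are bonded to each other, with C6 bonded to N5 and C9 bonded to N2. Each of those two carbons carries a hydrogen. Partner B has a triple bond between C3 and C8, with a chlorine on C3 and a hydrogen on C8.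

Now we read off the changes. Two bonds form, C6-C8 and C9-C3. Two bonds break, C6-N5 and N2-C9, and N5 and N2 leave as dinitrogen. The chlorine stays on C3, so one end of partner B differs from the other. Does that difference show up in the two new bonds? Do the ring bonds to nitrogen give way at the pace of the new bonds, or on a schedule of their own?

We begin with the bonds that must go, which start out with C6-N5 measuring 1.33 Å at the reactant end of the path and N2-C9 measuring 1.33 Å. The new bonds have their goal at C6-C8 measuring 1.40 Å at the product end of the path and C9-C3 measuring 1.40 Å. Now the transition state itself. The optimised structure has 2.16 Å for C6-C8 and 2.21 Å for C9-C3 and 1.39 Å for C6-N5 and 1.38 Å for N2-C9 at the transition state.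

Lengths alone leave us wanting a common yardstick, so we note that charges are IAO charges and bond orders are Wiberg bond orders in the IAO basis, at B3LYP-D3(BJ)/def2-SVP. On the forming side, C6-C8 has covered 25% of the way to its product bond order at the transition state, and C9-C3 has covered 24% of the way to its product bond order. On the breaking side, C6-N5 has covered 17% of the way to its product bond order, and N2-C9 has covered 16% of the way to its product bond order. That brings us to the chlorine question: at the transition state, C6-C8 and C9-C3 are about equally far along.

What about the sequence along the whole path? Along the path C6-C8 and C9-C3 change together, and along the path C6-N5 and N2-C9 change together. Setting one forming bond beside one breaking bond, along the path C6-C8 changes before C6-N5. The path runs in two stages through a single transition state, with no minimum between them.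

And our opening question? The four forming and breaking bonds have made 20% of their change in bond order on average at the transition state, and this is an early transition state.

Now for the energies. Unless something else is named, an energy here is a free energy (low modes after Grimme, 1 M) at ωB97M-V/def2-TZVP on geometries from B3LYP-D3(BJ)/def2-SVP in the gas phase and a barrier is counted from the complex of the two partners. How high is the climb? The calculation gives a barrier that comes to 35.9 kcal/mol in free energy (low modes after Grimme, 1 M) above the complex of the two partners at ωB97M-V/def2-TZVP//B3LYP-D3(BJ)/def2-SVP in the gas phase.

What does it cost to bend each partner into this shape? In the calculation, the electronic distortion energy of partner A at B3LYP-D3(BJ)/def2-SVP in the gas phase, 23.0 kcal/mol, is larger than that of partner B, 16.2 kcal/mol. What comes back from their contact? The 23.0 kcal/mol of electronic energy to distort partner A, the 16.2 kcal/mol of electronic energy to distort partner B and the electronic interaction energy of -12.0 kcal/mol between them add up to the barrier of 27.2 kcal/mol in electronic energy above the separated molecules at B3LYP-D3(BJ)/def2-SVP in the gas phase.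

Where does the step end? The path closes with a -107.5 kcal/mol reaction energy in free energy (low modes after Grimme, 1 M) between the minima at the two ends of the path at ωB97M-V/def2-TZVP//B3LYP-D3(BJ)/def2-SVP in the gas phase.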